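`CCc1ccc[n:9][c:2]1[N:5]=[N+:6]=[N-:8]>>CCc1ccc[n:9]2[c:2]1[n:5][n:6][n:8]2`

`COC(=O)c1ccc[n:9][c:2]1[N:5]=[N+:6]=[N-:8]>>COC(=O)c1ccc[n:9]2[c:2]1[n:5][n:6][n:8]2`

As drawn, from left to right, either reaction is an azide-tetrazole ring closure.

The single change between the two structures is one substituent: an ethyl group in the ethyl member, a methoxycarbonyl group in the methoxycarbonyl member. Each reactant is a pyridine with two substituents on neighbouring ring carbons. The ring nitrogen is N9, and the ring carbon beside it, C2, carries an azide group through N5. The azide chain runs N5, N6, N8, with a formal positive charge on N6 and a formal negative charge on N8. The varied group stands on the other ring carbon bonded to C2, so it sits next to C2. That ring carbon gains and loses no bond as drawn. In both members the end of the azide chain bonds to the ring nitrogen: N9-N8 forms, and no bond breaks as drawn. C2-N5, a single bond in the azide, gains double-bond character in the drawn product. A new five-membered ring of N9, C2, N5, N6 and N8 closes. Each product is a neutral fused bicycle, a tetrazole ring and a six-membered ring sharing N9 and C2, with the ethyl or methoxycarbonyl group on its original ring carbon.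

Either member's barrier starts from the reactant at its lowest located minimum; no lower barrier is named where the two lie within 1.0 kcal/mol; one set of geometries, from B3LYP-D3(BJ)/def2-SVP, serves both levels; all barriers here are electronic energies in the gas phase.

At B3LYP/def2-SVP, the ethyl member has a barrier of 20.0 kcal/mol and the methoxycarbonyl member one of 21.1 kcal/mol; the gap is 1.1 kcal/mol, and the lower barrier is the ethyl member's.

The ethyl member comes to a barrier of 19.5 kcal/mol at B3LYP-D3(BJ)/def2-SVP, the methoxycarbonyl member to one of 20.5 kcal/mol: 1.0 kcal/mol apart, and so too close to call.

Going from B3LYP/def2-SVP to B3LYP-D3(BJ)/def2-SVP, the barrier of the ethyl member moves by -0.5 kcal/mol, that of the methoxycarbonyl member by -0.6 kcal/mol; with its sign, as the methoxycarbonyl member's barrier less the ethyl member's, the gap reads +1.1 kcal/mol and then +1.0 kcal/mol: a move of 0.1 kcal/mol.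

For the 424 pairs counted in this class, which 368 reactions make up, the median size of a barrier's move is 0.6 kcal/mol, that of a gap's move 0.1 kcal/mol; 0.1 kcal/mol or less holds for eight of ten gaps; of the 86 pairs whose gap is called at B3LYP/def2-SVP, the order is kept at B3LYP-D3(BJ)/def2-SVP by 79, turned round by none and too close to call for 7; the count holds this pair too.

Should a further pair of this class come up, take the gap at B3LYP/def2-SVP as the estimate of the gap at B3LYP-D3(BJ)/def2-SVP, usually to within 0.1 kcal/mol; the barriers themselves move at least twice as far: 0.6 kcal/mol in the median against 0.1 kcal/mol; the 0.1 kcal/mol comes from the spread of the gaps' moves and holds nothing of the error of either level.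

Here the gap moves by 0.1 kcal/mol and so lies within the 0.1 kcal/mol that eight of ten keep; the order of the two is called at B3LYP/def2-SVP and too close to call at B3LYP-D3(BJ)/def2-SVP.

How often such an estimate holds was counted on some computed cases of the class; for further cases it may hold less often.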